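Let us begin with what the forecaster could see, and what not. It had the drawn structures, the list of bonds that change, the level and the medium. It had no number from any calculation. You have the same drawings before you: the reactant `C=[CH:9][O:1][CH:6]=[C:2](N)N` and the product `C=[CH:9][C:2](N)(N)[CH:6]=[O:1]`.

Read the drawings with me. In the reactant, the vinyl carbon C9 is bonded to O1, O1 is bonded to C6, and C6 is doubly bonded to C2. C2 bears the two amino groups. What differs in the product? C2-C9 forms. C9-O1 breaks. C6-O1 rises to a double bond, and C2-C6 drops to a single bond. The vinyl group stands on oxygen in one drawing and on carbon in the other. The reacting atoms C9, O1, C6 and C2 make a ring of four at the transition state.

How did the forecaster reason toward a barrier? The forecaster argued that a ring of four atoms is an awkward arrangement for a shift of this kind, and it reasoned that this should cost energy. The forecaster mistakenly thought the two amino groups would make C2 a good attacking carbon; as π donors, they make the far alkene carbon, C6, nucleophilic instead. It pictured a separation of charge at the transition state, with negative charge expected on O1 and positive character expected on C9. The forecaster concluded that this separation should bring the barrier down somewhat.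

And the look of the transition state? The forecaster assumed that the product would be strongly preferred in energy, which should place the transition state before the middle. It reasoned that the four-membered arrangement would force the two partial bonds to be alike, so it judged the transition state to be central. The forecaster expected both partial bonds to be stretched, and it expected C2-C9 to be the longer of the two.

Now to the calculation, geometry to begin with. The saddle point shows lengths of 1.94 Å for C2-C9 and 1.66 Å for C9-O1 at the transition state. A word on definitions: the bond orders are of Wiberg's kind, in the IAO basis and the charges are IAO charges, at B3LYP-D3(BJ)/def2-SVP on the data set's geometries. On how much each bond has changed: C2-C9 stands at 53% of its change in bond order at the transition state, and C9-O1 stands at 40% of its change in bond order. Averaged, the two forming and breaking bonds have made 46% of their change in bond order on average. For the charges the calculation gives C9 with a charge of 0.01 e, O1 with a charge of -0.29 e and C2 with a charge of 0.12 e.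

Before any energy you need the convention: barriers are counted from the reactant as the data set optimised it on its own; unless something else is named they are given in electronic energy, in the gas phase, at B3LYP-D3/TZVP. The saddle point and the energies, at B3LYP-D3/TZVP, come from the RGD1 data set, which assigned the saddle point to this reaction with a trained classifier and reports no path followed from it at a DFT level; ours, on the data set's geometries, are the bond orders and charges, at B3LYP-D3(BJ)/def2-SVP. How high is the climb? The calculation gives a barrier of 73.2 kcal/mol in electronic energy at B3LYP-D3/TZVP in the gas phase (above the reactant as the data set optimised it on its own). Between the two sides it gives a reaction energy in electronic energy at B3LYP-D3/TZVP in the gas phase (between the molecules of the two sides, each as the data set optimised it on its own) that comes to -5.8 kcal/mol. For the way back it gives a 79.0 kcal/mol reverse barrier in electronic energy at B3LYP-D3/TZVP in the gas phase (above the product as the data set optimised it on its own).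

Now the verdicts, one item after another. On the position of the saddle point: the blind forecast that the transition state would be central holds: the saddle point is central. On the new carbon-carbon contact: the blind forecast of 2.15 Å for C2-C9 at the transition state came out 0.21 Å too long. On the carbon-oxygen contact: the forecast of 1.95 Å for C9-O1 came out 0.29 Å too long. On the height of the climb: the blind forecast of 34.0 kcal/mol for the barrier in electronic energy at B3LYP-D3/TZVP in the gas phase (above the reactant as the data set optimised it on its own) came out 39.2 kcal/mol too low.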